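The reactant `Cn1nc(-c2ccccc2)oc1=O` is a five-membered ring. In the labelled drawing `C[n:6]1[n:7][c:3](-c2ccccc2)[o:8][c:4]1=O`, a methyl group sits on N6 and a phenyl group on C3, while C4 carries a carbonyl oxygen and lies between N6 and O8. The whole step as drawn reads `C[n:6]1[n:7][c:3](-c2ccccc2)[o:8][c:4]1=O>>C[N-:6][N+:7]#[C:3]c1ccccc1.O=[C:4]=[O:8]`. Two ring bonds break, C3-O8 and N6-C4. The drawing of the products joins N7 and C3 by a triple bond, with a formal negative charge on N6 and a formal positive charge on N7. As drawn, from left to right, this step is a loss of carbon dioxide from a 1,3,4-oxadiazol-2(3H)-one to a nitrile imine.

The forecaster pictured both ring bonds rupturing in the same transition state. It reasoned that the phenyl group on C3 would delocalize charge in the forming dipole. The forecaster mistakenly thought that the methyl group on N6, in fact a weak electron donor, would stabilize the negative charge building there. It judged that neither group would be a strong push or pull. The forecaster argued that both ring bonds would have to be largely broken before the carbon dioxide framework was complete. For the overall energy, carbon dioxide should bring a large gain. The forecaster reasoned that the energy-rich dipole and the stabilized reactant ring would outweigh that gain. It expected the electronic balance to be uphill.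

What follows is electronic energy at ωB97M-V/def2-TZVP on geometries from B3LYP-D3(BJ)/def2-SVP in the gas phase wherever nothing else is named, with each barrier counted from the minimum at the reactant end of the path. For this step, the calculation finds a 60.6 kcal/mol barrier in electronic energy above the minimum at the reactant end of the path at ωB97M-V/def2-TZVP//B3LYP-D3(BJ)/def2-SVP in the gas phase. On this height, the blind forecast of 40.0 kcal/mol for the barrier in electronic energy above the minimum at the reactant end of the path at ωB97M-V/def2-TZVP//B3LYP-D3(BJ)/def2-SVP in the gas phase came out 20.6 kcal/mol too low.

The same saddle point has a 57.4 kcal/mol barrier in electronic energy with zero-point energy above the minimum at the reactant end of the path at ωB97M-V/def2-TZVP//B3LYP-D3(BJ)/def2-SVP in the gas phase. Next comes a 58.1 kcal/mol barrier in enthalpy above the minimum at the reactant end of the path at ωB97M-V/def2-TZVP//B3LYP-D3(BJ)/def2-SVP in the gas phase. The free energy of activation is the difference in free energy between the saddle point and the reactant minimum, the quantity that enters a rate expression from transition-state theory. The harmonic treatment yields a 55.8 kcal/mol barrier in free energy (harmonic, 1 atm) above the minimum at the reactant end of the path at ωB97M-V/def2-TZVP//B3LYP-D3(BJ)/def2-SVP in the gas phase. The other standard state gives a 55.8 kcal/mol barrier in free energy (harmonic, 1 M) above the minimum at the reactant end of the path at ωB97M-V/def2-TZVP//B3LYP-D3(BJ)/def2-SVP in the gas phase. A separate treatment of the low modes gives a 56.5 kcal/mol barrier in free energy (low modes after Grimme, 1 atm) above the minimum at the reactant end of the path at ωB97M-V/def2-TZVP//B3LYP-D3(BJ)/def2-SVP in the gas phase. Its counterpart for the other standard state is a 56.5 kcal/mol barrier in free energy (low modes after Grimme, 1 M) above the minimum at the reactant end of the path at ωB97M-V/def2-TZVP//B3LYP-D3(BJ)/def2-SVP in the gas phase. On the geometry's own footing, going from electronic energy to free energy (low modes after Grimme, 1 atm) at B3LYP-D3(BJ)/def2-SVP in the gas phase lowers the barrier, counted from the minimum at the reactant end of the path, by 4.1 kcal/mol.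

Turning to the level of theory, the barrier in electronic energy above the minimum at the reactant end of the path in the gas phase, always with the saddle point and the minima on both sides as optimised at B3LYP-D3(BJ)/def2-SVP, comes to 54.6 kcal/mol at B3LYP-D3(BJ)/def2-SVP, 55.2 kcal/mol at B3LYP/6-31G(d), 59.2 kcal/mol at M06-2X/def2-TZVP and 60.6 kcal/mol at ωB97M-V/def2-TZVP. Set against the geometry's own functional, in electronic energy in the gas phase, the change from B3LYP-D3(BJ)/def2-SVP to B3LYP/6-31G(d)//B3LYP-D3(BJ)/def2-SVP moves the barrier, counted from the minimum at the reactant end of the path, by 0.6 kcal/mol, which counts as about the same (this shift includes the effect of dropping the dispersion correction). In the second comparison, in electronic energy in the gas phase, the change from B3LYP-D3(BJ)/def2-SVP to M06-2X/def2-TZVP//B3LYP-D3(BJ)/def2-SVP raises the barrier, counted from the minimum at the reactant end of the path, by 4.6 kcal/mol.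

The step ends with a reaction energy in electronic energy between the minima at the two ends of the path at B3LYP-D3(BJ)/def2-SVP in the gas phase that comes to 43.0 kcal/mol. The path also has a reaction energy in electronic energy between the minima at the two ends of the path at ωB97M-V/def2-TZVP//B3LYP-D3(BJ)/def2-SVP in the gas phase that comes to 49.2 kcal/mol. The blind forecast of 22.0 kcal/mol for the reaction energy in electronic energy between the minima at the two ends of the path at ωB97M-V/def2-TZVP//B3LYP-D3(BJ)/def2-SVP in the gas phase came out 27.2 kcal/mol too low.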